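In the reactant `C[C@H:7]([OH:1])[C@@H:5](N)[OH:9]`, C7 carries a methyl group, the hydroxyl oxygen O1 and one hydrogen, and its neighbour C5 carries an amino group, the hydroxyl oxygen O9 and one hydrogen; the product is `C[C@@H:7]([OH:9])[C@H:5](N)[OH:1]`. Two carbon-oxygen bonds form and two carbon-oxygen bonds break: this step and the other members of its class, steps that start from one molecule, taken from two public data sets and computed anew, share this pattern of bonds. For the class it counts which bonds change and which of them share an atom, nothing else in the molecule; no member has more than 9 non-hydrogen atoms.

The reactant is an open chain of three carbons with no formal charge as drawn: the methyl carbon, then C7, then C5. C5 holds a nitrogen and an oxygen on the same carbon, and C5 and C7 are joined directly, which puts O1 and O9 on neighbouring carbons. The C7-O1 bond breaks and the C5-O1 bond forms. The C5-O9 bond breaks and the C7-O9 bond forms. At the saddle point the reacting atoms C5, C7, O1 and O9 form a ring of four atoms. The product has O1 as the hydroxyl oxygen on C5, which also bears the amino group, and O9 as the hydroxyl oxygen on C7, which also bears the methyl group. The stereo marks drawn at C5 and C7 in the product are the opposite of those in the reactant.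

Gas phase, electronic energies, barriers from the minimum at the reactant end of the path; the geometries come from B3LYP-D3(BJ)/def2-SVP. At B3LYP/def2-SVP this step's barrier is 81.3 kcal/mol, at B3LYP-D3(BJ)/def2-SVP 80.8 kcal/mol: a move by -0.5 kcal/mol. Its class, 127 steps computed alike, has a median of -0.3 kcal/mol for that change, with eight of ten from -0.6 kcal/mol to 0.0 kcal/mol: this step lies inside that span. The class's median move is small, -0.3 kcal/mol, so it is the allowance that counts; what carries over to a next step computed alike is the barrier at B3LYP/def2-SVP plus the class's median, with an allowance of 0.3 kcal/mol, as an estimate of the barrier at B3LYP-D3(BJ)/def2-SVP: in the class itself that held for eight of ten or more of the steps. Taken as it is, this step's barrier at B3LYP/def2-SVP misses the one at B3LYP-D3(BJ)/def2-SVP by 0.5 kcal/mol; once the median is added the distance is 0.2 kcal/mol (the sum: 81.0 kcal/mol): within the allowance. This step is one of the 127 steps counted.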